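`O=[S:3]1(=O)[CH2:2][CH:5]=[CH:9][CH:10]=[C:7](Cl)[CH2:1]1`

How far does the barrier of this ring's loss of sulfur dioxide move between two kinds of calculation, and what do I allow for on a next step of the same kind?

The bonds that have to break are C2-S3 and C1-S3, both in the reaction `O=[S:3]1(=O)[CH2:2][CH:5]=[CH:9][CH:10]=[C:7](Cl)[CH2:1]1>>O=[S:3]=O.Cl[C:7](/[CH:10]=[CH:9]\[CH:5]=[CH2:2])=[CH2:1]`. As drawn, from left to right, this step is a cheletropic loss of sulfur dioxide from a 2,7-dihydrothiepine 1,1-dioxide to a hexa-1,3,5-triene whose middle double bond is cis along the chain. The reactant `O=[S:3]1(=O)[CH2:2][CH:5]=[CH:9][CH:10]=[C:7](Cl)[CH2:1]1` has a seven-membered ring that runs from S3 through C2, C5, C9, C10 and C7 to C1 and back to S3. S3 bears two doubly bonded oxygens. C2 and C1, the two carbons on S3, are methylene groups. C5 and C9 share one ring double bond, C10 and C7 share the other, and a single bond joins C9 to C10. C7 carries the chlorine and stands next to C1. The sulfur leaves as `O=S=O`. In the open chain `[CH2:2]=[CH:5]/[CH:9]=[CH:10]\[C:7](=[CH2:1])Cl`, C2-C5 rises to a double bond, C9-C10 rises to a double bond and C7-C1 rises to a double bond, while C5-C9 drops to a single bond and C10-C7 drops to a single bond. C2 and C1 now stand as the methylene ends of the chain.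

On geometries from B3LYP-D3(BJ)/def2-SVP throughout: electronic energies in the gas phase, with barriers from the reactant at its lowest located minimum. Between B3LYP/def2-SVP and B3LYP-D3(BJ)/def2-SVP this step's barrier moves by +1.4 kcal/mol: from 18.2 kcal/mol to 19.6 kcal/mol. The class's own record, 109 steps computed alike: a median move of +1.6 kcal/mol, eight of ten from +0.8 kcal/mol to +1.8 kcal/mol: this step lies inside that span. What carries over to a next step computed alike is the barrier at B3LYP/def2-SVP plus the class's median, with an allowance of 0.8 kcal/mol, as an estimate of the barrier at B3LYP-D3(BJ)/def2-SVP: it held in eight of ten or more of these steps. Left as it stands, this step's 18.2 kcal/mol at B3LYP/def2-SVP lies 1.4 kcal/mol from its barrier at B3LYP-D3(BJ)/def2-SVP; the class's median added gives a sum of 19.8 kcal/mol, 0.2 kcal/mol away: within the allowance. The 109 steps counted include this step. This step's barrier is better taken from ωB97M-V/def2-TZVP, which on the same geometries gives 36.2 kcal/mol.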